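The forecaster thought first of the five-membered ring in this drawing: `CC(C)C[n:9]1[n:4][c:2](-c2ccccc2)[o:7][c:3]1=O>>CC(C)C[N-:9][N+:4]#[C:2]c1ccccc1.O=[C:3]=[O:7]`. As drawn, from left to right, this step is a loss of carbon dioxide from a 1,3,4-oxadiazol-2(3H)-one to a nitrile imine. What can be read off the structures alone? N9 carries the isobutyl group, C2 carries the phenyl group, and C3 carries the exocyclic oxygen. Two ring bonds break, C2-O7 and N9-C3. C3 and O7 leave as `O=C=O`, while N9, N4 and C2 stay joined in `CC(C)C[N-:9][N+:4]#[C:2]c1ccccc1`, drawn with a negative charge on N9 and a positive charge on N4.

Three things have to be known: how high the barrier is, how long the two breaking bonds are at the top, and which end of the path the top looks like. The forecaster reasoned that both breaking bonds were ordinary single bonds inside the ring, and it concluded that the price of breaking both would set the barrier. The forecaster judged the nitrile imine to be a high-energy species with separated charges. It expected an uphill step, and the transition state should be late, resembling the products. Both distances should stretch past normal single-bond lengths. The forecaster reasoned that C2 had to lose O7 to gain its triple bond, and it expected C2-O7 to be the more stretched of the two. N9 should hold on to C3 until the dipole was nearly formed.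

Now to the calculation. How far apart are C2 and O7 at the top of the path? The optimised ring has a C2-O7 distance of 1.36 Å at the reactant end of the path, and the optimised transition state has a C2-O7 distance of 2.48 Å at the transition state. The forecast of 2.10 Å for C2-O7 came out 0.38 Å too short. The same question goes to the other breaking bond, on the nitrogen side of the ring. Here the ring has an N9-C3 distance of 1.37 Å at the reactant end of the path, and the transition state has an N9-C3 distance of 1.66 Å at the transition state. Concerning this bond, the forecast of 1.90 Å for N9-C3 came out 0.24 Å too long.

Energy is the next unknown, and a convention has to stand before any figure. Barriers are counted from the minimum at the reactant end of the path; unless something else is named they are given in electronic energy with zero-point energy, in the gas phase, at PBE0-D3(BJ)/def2-SVP//B3LYP-D3(BJ)/def2-SVP. What does the whole step cost between its ends? It comes to a reaction energy of 48.2 kcal/mol in electronic energy with zero-point energy between the minima at the two ends of the path at PBE0-D3(BJ)/def2-SVP//B3LYP-D3(BJ)/def2-SVP in the gas phase. How high is the climb on the way? The calculation gives a barrier in electronic energy with zero-point energy above the minimum at the reactant end of the path at PBE0-D3(BJ)/def2-SVP//B3LYP-D3(BJ)/def2-SVP in the gas phase that comes to 57.3 kcal/mol. The blind forecast of 38.0 kcal/mol for the barrier in electronic energy with zero-point energy above the minimum at the reactant end of the path at PBE0-D3(BJ)/def2-SVP//B3LYP-D3(BJ)/def2-SVP in the gas phase came out 19.3 kcal/mol too low.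

Is there one motion that carries the structure across that top? The transition state has a single imaginary frequency of 204i cm-1. Any claim about the bonds now needs a scale for them. Charges are IAO charges and bond orders are Wiberg bond orders in the IAO basis, at B3LYP-D3(BJ)/def2-SVP. How is that motion shared between the two breaking bonds? C2-O7 makes up 77% of the stretching of the two breaking bonds in the imaginary mode, and N9-C3 makes up 23% of the stretching of the two breaking bonds in the imaginary mode.

What is left of those two bonds at the top? The structure keeps a C2-O7 bond order of 0.11 at the transition state and an N9-C3 bond order of 0.63. What of the bonds in the two new fragments? Beside those two stand a C2-N4 bond order of 2.22, a C3-O7 bond order of 1.58 and an N4-N9 bond order of 1.25.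

Has charge moved as well? A single value tells nothing, so each atom needs its two values side by side. For the ring oxygen, the calculation sets -0.31 e on O7 at the reactant end of the path beside -0.53 e on O7 at the transition state. For the carbon bearing the phenyl group, it sets 0.30 e on C2 at the reactant end of the path beside 0.22 e on C2 at the transition state.

How do the bonds change along the path? Along the path the bonds change in one stage. As for the sequence, along the path C2-O7 changes before N9-C3. How far has each breaking bond come? C2-O7 stands at 90% of its change in bond order at the transition state, and N9-C3 stands at 46% of its change in bond order. On average the two breaking bonds stand at 68% of their change in bond order. Which end of the path does this structure belong to? The blind forecast that the transition state would be late holds: this is a late transition state. For steps of this kind the more reliable ωB97M-V/def2-TZVP puts the reaction energy about 3 kcal/mol lower than PBE0-D3(BJ)/def2-SVP does, which would make it about +45 kcal/mol with zero-point energy for this step.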